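How high is the barrier of the step `CC(=O)OC[CH2:2][C:3](=O)[CH:4]=[N+:5]=[N-:1]>>CC(=O)OC[CH2:2][CH:4]=[C:3]=O.[N:5]#[N:1]`, and where does this step stand in its class? C4 carries one hydrogen and the diazo group, in which N5 bears the positive formal charge and N1 the negative one. Beside C4 stands the ketone carbon C3, which holds the carbonyl oxygen and the methylene carbon C2. From C2 a chain runs through a second methylene group to the oxygen of an acetate ester. The step drawn here, read from left to right, is a Wolff rearrangement. The reactant `CC(=O)OC[CH2:2][C:3](=O)[CH:4]=[N+:5]=[N-:1]` is a diazo ketone with that ester at the end of its chain. Two bonds break: C4-N5, which releases N5 and N1 as dinitrogen `N#N`, and C2-C3, which takes C2 away from the ketone carbon. One bond forms, C2-C4, and it places the methylene carbon on the former diazo carbon. In the product `CC(=O)OC[CH2:2][CH:4]=[C:3]=O`, a ketene, C3-C4 rises to a double bond, and in the dinitrogen N1-N5 rises to a triple bond; C3 now bears the oxygen and C4 alone, and C4 bears C3, C2 and its hydrogen. Geometries from B3LYP-D3(BJ)/def2-SVP; on them electronic energies in the gas phase, barriers from the reactant at its lowest located minimum. The barrier of this step: 44.0 kcal/mol at B3LYP/def2-SVP; 44.8 kcal/mol at B3LYP-D3(BJ)/def2-SVP; the move, +0.8 kcal/mol. That move has a median of 0.0 kcal/mol in its class (107 steps computed alike) and runs from -0.8 kcal/mol to +0.7 kcal/mol in eight of ten: this step lies over the upper end of that span. The class's median move is small, 0.0 kcal/mol, so it is the allowance that counts; for a next step of this class computed alike, add the class's median to its barrier at B3LYP/def2-SVP and allow 0.8 kcal/mol either way for the barrier at B3LYP-D3(BJ)/def2-SVP: in the class itself that held for eight of ten or more of the steps. This step's own barriers, 44.0 kcal/mol at B3LYP/def2-SVP and 44.8 kcal/mol at B3LYP-D3(BJ)/def2-SVP, differ by 0.8 kcal/mol; the class's median added gives a sum of 44.0 kcal/mol, 0.8 kcal/mol away: within the allowance; that allowance is the span's longer side from the median: a step can lie beyond the end nearer the median and within the allowance. This step is one of the 107 steps counted. B3LYP-D3(BJ)/def2-SVP puts this step's barrier too high: on the same geometries ωB97M-V/def2-TZVP gives 33.2 kcal/mol.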